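The 2-fluorophenyl member: `C[C:1]1(C)[C:5](=O)[O:7][C@@H:4]1c1ccccc1F>>C[C:1](C)=[CH:4]c1ccccc1F.O=[C:5]=[O:7]`. The 4-pyridyl member: `C[C:1]1(C)[C:5](=O)[O:7][C@@H:4]1c1ccncc1>>C[C:1](C)=[CH:4]c1ccncc1.O=[C:5]=[O:7]`. Each of the two reactions drawn here, read from left to right, is a loss of carbon dioxide from a beta-lactone ([2+2] cycloreversion to an alkene).

Both reactions start from one core and change it in one way. Each reactant is a beta-lactone, a four-membered ring of three carbons and one oxygen. Around that ring the atoms run C1, C5, O7, C4 and back to C1: C1 carries two methyl groups, C5 is the carbonyl carbon, O7 is the ring oxygen, and C4 carries one hydrogen and an aromatic ring. In both members C1-C5 and C4-O7 break, and no bond forms between atoms that were unbonded. C1-C4 rises to a double bond, and O7-C5 rises to a double bond. The one group that is changed is the aromatic ring, which sits directly on C4, an atom that loses its bond to O7: the 2-fluorophenyl member has a benzene ring with fluorine on the carbon next to the point of attachment, and the 4-pyridyl member has a pyridine ring whose nitrogen stands opposite that point. The products are carbon dioxide, built from C5, O7 and the carbonyl oxygen, and an alkene in which C1 bears the two methyl groups and C4 bears the hydrogen and the aromatic ring.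

Both kinds of energy are computed on one set of geometries, optimised at B3LYP-D3(BJ)/def2-SVP, with the harmonic frequencies from there; the numbers compared are barriers at B3LYP-D3(BJ)/def2-SVP in the gas phase; the zero of both barriers is the reactant at its lowest located minimum; gaps of 1.0 kcal/mol or less are left uncalled; the free energies are for 298.15 K, each molecule taken as an ideal gas at 1 atm. The 2-fluorophenyl member's barrier stands at 38.5 kcal/mol and the 4-pyridyl member's at 39.3 kcal/mol in electronic energy, a gap of 0.8 kcal/mol: too close to call. In free energy the barrier is 34.9 kcal/mol for the 2-fluorophenyl member and 36.0 kcal/mol for the 4-pyridyl member; the gap is 1.1 kcal/mol, and the lower barrier is the 2-fluorophenyl member's. The barriers move by -3.6 kcal/mol for the 2-fluorophenyl member and by -3.3 kcal/mol for the 4-pyridyl member between electronic energy and free energy; the gap, the 4-pyridyl member's barrier less the 2-fluorophenyl member's, goes from +0.8 kcal/mol to +1.1 kcal/mol: a move of 0.3 kcal/mol. For the 196 pairs counted in this class, which 106 reactions make up, barriers move by 3.1 kcal/mol in the median, gaps by 0.3 kcal/mol, each taken without its sign; in eight of ten pairs the gap moves by 0.7 kcal/mol at most; 151 of the pairs have a gap that is called in electronic energy: in free energy the order is kept in 142 of these, turned round in none and too close to call in 9; the count takes in this pair too. When a further pair of the class is taken up, take the gap in electronic energy as the estimate of the gap in free energy, usually to within 0.7 kcal/mol; the barriers themselves move at least twice as far: 3.1 kcal/mol in the median against 0.3 kcal/mol; what is counted is what the change of the kind of energy does to a pair's gap, not the error of the harmonic treatment. This pair's own move of the gap, 0.3 kcal/mol, lies within the 0.7 kcal/mol that covers eight cases of ten; and an order that cannot be called in electronic energy is called in free energy: the lower barrier is the 2-fluorophenyl member's.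

How often such an estimate holds was counted on some computed cases of the class; for further cases it may hold less often.

With the geometries unchanged, a better level, ωB97M-V/def2-TZVP, gives electronic barriers of 45.5 kcal/mol for the 2-fluorophenyl member and 45.7 kcal/mol for the 4-pyridyl member.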